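A carbonyl group, a methyl group and a trifluoromethyl group sit on the five-membered ring of the reactant in `C[C:6]1=[C:8](C(F)(F)F)[CH2:9][C:3](=[O:2])[CH2:5]1>>C[C:6]([C:8](C(F)(F)F)=[CH2:9])=[CH2:5].[C-:3]#[O+:2]`. The step drawn here, read from left to right, is a cheletropic loss of carbon monoxide from a cyclic ketone to a diene. The ketone `C[C:6]1=[C:8](C(F)(F)F)[CH2:9][C:3](=[O:2])[CH2:5]1` has its carbonyl carbon C3 double-bonded to O2 and flanked by two ring methylene carbons, C5 and C9. C5 is bonded to C6, which carries the methyl group, and C9 is bonded to C8, which carries the trifluoromethyl group. C6 and C8 are the two alkene carbons of the ring, joined to each other by its double bond. C5 and C9 bear two hydrogens each, and C3 bears no hydrogen. The two bonds that break are C9-C3 and C5-C3, both at the carbonyl carbon, and the ring opens with them. C3 leaves the ring with O2 as carbon monoxide, `[C-:3]#[O+:2]`, in which C3-O2 rises to a triple bond and the formal charges stand negative on C3 and positive on O2. In the open-chain diene `[CH2:5]=[C:6](C)[C:8](=[CH2:9])C(F)(F)F`, C9-C8 rises to a double bond, C6-C5 rises to a double bond, C8-C6 drops to a single bond, and C5 and C9 are now terminal methylene ends. Measured from the reactant at its lowest located minimum, the two barriers share one level, B3LYP-D3(BJ)/def2-SVP, which also gave geometries and harmonic frequencies; the gas counts as ideal, 1 atm, 298.15 K; in this class one molecule passes through the saddle point. Zero-point energy, thermal enthalpy and entropy all change on the way up; the first two changes, and minus the temperature times the third, make the electronic barrier a free energy of activation. This step's barrier is 55.1 kcal/mol in electronic energy and 53.2 kcal/mol in free energy: a correction of -1.9 kcal/mol. Four in five of 386 counted steps of the class show a correction from -3.6 kcal/mol to -2.4 kcal/mol, median -3.0 kcal/mol; this step's correction lies over that range. An estimate for a further step of the class: its electronic barrier with 3.0 kcal/mol taken off, give or take 0.6 kcal/mol; at least four counted steps in five bear that out. Tried on this step: 55.1 kcal/mol with 3.0 kcal/mol taken off comes to 52.1 kcal/mol; the calculation gives 53.2 kcal/mol: 1.1 kcal/mol off, outside the margin.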